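`O=[C:9]=[CH:8]F.FC(F)(F)c1cccc([CH:2]=[O:3])c1`

Fluorine and hydrogen sit on C8, the end carbon of the ketene, and an aryl ring with a trifluoromethyl group meta to the aldehyde sits on C2: `O=[C:9]=[CH:8]F.FC(F)(F)c1cccc([CH:2]=[O:3])c1>>O=[C:9]1[C@@H:8](F)[C@H:2](c2cccc(C(F)(F)F)c2)[O:3]1`.

Go through the left side atom by atom. In the ketene `O=[C:9]=[CH:8]F`, C8 is double-bonded to C9 and C9 is double-bonded to an unlabelled oxygen, so C9 carries two double bonds and no hydrogen. In the aldehyde `[O:3]=[CH:2]c1cccc(C(F)(F)F)c1`, C2 carries one hydrogen, the aryl ring and a double bond to O3. One ring carbon with its hydrogen separates the carbon bearing the aldehyde from the carbon bearing the trifluoromethyl group. No ring atom is labelled and no fluorine of that group is labelled: the aryl ring comes through the step with its bonds as drawn.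

Now the right side. The product `O=[C:9]1[O:3][C@@H:2](c2cccc(C(F)(F)F)c2)[C@@H:8]1F` holds a four-membered ring of three carbons and one oxygen. Going round it: C9 is bonded to C8, C8 to C2, C2 to O3, and O3 back to C9. C9 keeps its unlabelled oxygen as the carbonyl oxygen, so the ring is a lactone with O3 as its ring oxygen. C8 now carries fluorine, hydrogen, C9 and C2; C2 carries the aryl ring, hydrogen, O3 and C8. Each of these has four different substituents, and both are drawn as defined stereocentres.

So what has to happen, reading left to right? Two bonds form: C8-C2 joins the fluorine-bearing carbon to the aldehyde carbon, and C9-O3 joins the ketene's central carbon to the aldehyde oxygen. C8-C9 drops to a single bond, and C2-O3 drops to a single bond. Nothing breaks outright as drawn: each labelled atom stays bonded to its old partner, and no hydrogen or fluorine changes place. The product holds every atom of both partners, with nothing lost.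

How high is the barrier to getting there?

Energies are electronic, at B3LYP-D3(BJ)/def2-SVP; the barrier is counted from the complex of the two partners; each number in a solvent rests on single points at the gas-phase geometries and is set against the gas phase; 0.5 kcal/mol or less counts as about the same.

The calculation finds a barrier of 13.4 kcal/mol in the gas phase.

In acetonitrile the conductor-like model lowers the barrier by 2.8 kcal/mol and SMD lowers it by 3.4 kcal/mol.

In toluene the conductor-like model lowers the barrier by 1.3 kcal/mol and SMD lowers it by 1.7 kcal/mol.

Acetonitrile leaves the barrier 1.5 kcal/mol below where toluene leaves it, both in the conductor-like model.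

By charge is meant the IAO charge.

The labelled atoms are C8, the fluorine-bearing ketene carbon, C9, the ketene's central carbon, C2, the aldehyde carbon, and O3, the aldehyde oxygen; at them C8-C2 and C9-O3 form, C8-C9 drops to a single bond and C2-O3 drops to a single bond.

The labelled atoms bear about as much charge, whatever its sign, at the transition state as at the reactant end of the path.

Of every 100 steps computed alike whose labelled atoms bear about as much charge, signs aside, at the transition state, acetonitrile in the conductor-like model lowers the barrier in 51, leaves it about the same in 33 and raises it in 16: this step is one of the 51 with the lower barrier; in SMD acetonitrile lowers this step's barrier.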